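Bonds to keep in view in `N#Cc1cccc([B:5](c2cccc(C#N)c2)[CH2:4][C:2]#[N:3])c1>>N#Cc1cccc([B:5](c2cccc(C#N)c2)[N:3]=[C:2]=[CH2:4])c1`: B5-N3 has to form and B5-C4 has to break. As drawn, from left to right, this step is a 1,3 shift of boron from carbon to nitrogen in alpha-boryl nitriles. Reading the drawing: C4 starts as a methylene carrying boron and the cyano carbon C2, and it ends as a terminal methylene. C4-C2 rises to a double bond. C2-N3 is drawn triple on the left and double on the right, where N3 carries the boron. Boron keeps its two cyanophenyl groups on both sides.

The saddle point and the minima on both sides were optimised at B3LYP-D3(BJ)/def2-SVP. How high does the saddle point stand above the reactant? Where does the product end up? And how far does each number differ from level to level on these structures?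

What follows is electronic energy at B3LYP-D3(BJ)/def2-SVP in the gas phase, with each barrier counted from the reactant at its lowest located minimum, wherever nothing else is named. Boron's passage from C4 to N3 meets a barrier of 26.3 kcal/mol in electronic energy above the reactant at its lowest located minimum at B3LYP-D3(BJ)/def2-SVP in the gas phase. The step as a whole carries a reaction energy of -8.8 kcal/mol in electronic energy between the reactant and the product, each at its lowest located minimum at B3LYP-D3(BJ)/def2-SVP in the gas phase.

Every other level here is a single point on those optimised structures. The level that keeps the same basis set comes first: ωB97X-D/def2-SVP. That calculation assigns the step a barrier of 25.6 kcal/mol in electronic energy above the reactant at its lowest located minimum at ωB97X-D/def2-SVP//B3LYP-D3(BJ)/def2-SVP in the gas phase. The two ends of the step show a reaction energy of -5.2 kcal/mol in electronic energy between the reactant and the product, each at its lowest located minimum at ωB97X-D/def2-SVP//B3LYP-D3(BJ)/def2-SVP in the gas phase. With B3LYP-D3(BJ)/def2-SVP as the reference, ωB97X-D/def2-SVP//B3LYP-D3(BJ)/def2-SVP moves the barrier, counted from the reactant at its lowest located minimum, by no more than 0.7 kcal/mol, in electronic energy in the gas phase: the two values count as about the same.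

Its neighbour by name, ωB97M-V/def2-TZVP, comes next. Here the step meets a barrier of 25.2 kcal/mol in electronic energy above the reactant at its lowest located minimum at ωB97M-V/def2-TZVP//B3LYP-D3(BJ)/def2-SVP in the gas phase. For the two ends, the entry is a reaction energy of -1.9 kcal/mol in electronic energy between the reactant and the product, each at its lowest located minimum at ωB97M-V/def2-TZVP//B3LYP-D3(BJ)/def2-SVP in the gas phase. With B3LYP-D3(BJ)/def2-SVP as the reference, ωB97M-V/def2-TZVP//B3LYP-D3(BJ)/def2-SVP gives a barrier, counted from the reactant at its lowest located minimum, that is 1.1 kcal/mol lower, in electronic energy in the gas phase.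

Now PBE0-D3(BJ)/def2-TZVP, which shares that basis set. The step carries a barrier of 23.4 kcal/mol in electronic energy above the reactant at its lowest located minimum at PBE0-D3(BJ)/def2-TZVP//B3LYP-D3(BJ)/def2-SVP in the gas phase. Its two ends show a reaction energy of -5.8 kcal/mol in electronic energy between the reactant and the product, each at its lowest located minimum at PBE0-D3(BJ)/def2-TZVP//B3LYP-D3(BJ)/def2-SVP in the gas phase. With B3LYP-D3(BJ)/def2-SVP as the reference, PBE0-D3(BJ)/def2-TZVP//B3LYP-D3(BJ)/def2-SVP gives a barrier, counted from the reactant at its lowest located minimum, that is 2.9 kcal/mol lower, in electronic energy in the gas phase.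

Then comes M06-2X/6-31G(d), with a basis set of its own. The step meets a barrier of 22.9 kcal/mol in electronic energy above the reactant at its lowest located minimum at M06-2X/6-31G(d)//B3LYP-D3(BJ)/def2-SVP in the gas phase. Its two ends show a reaction energy of -2.8 kcal/mol in electronic energy between the reactant and the product, each at its lowest located minimum at M06-2X/6-31G(d)//B3LYP-D3(BJ)/def2-SVP in the gas phase. With B3LYP-D3(BJ)/def2-SVP as the reference, M06-2X/6-31G(d)//B3LYP-D3(BJ)/def2-SVP gives a barrier, counted from the reactant at its lowest located minimum, that is 3.4 kcal/mol lower, in electronic energy in the gas phase.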